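Question: how high is the barrier when the two molecules below close a ring, and what does the transition state look like?

The forecaster thought at once of the two ends of a three-atom unit adding across a triple bond in one unequal step. The structures themselves say the following. Partner A is `[CH2-:6][N+:7]#[C:5]c1ccccc1`, which bears C5, C6 and N7, and partner B is `[CH:1]#[C:3]C(C)=O`, which bears C1 and C3. In partner A the methylene carbon C6 is drawn with a formal negative charge, N7 with a formal positive charge, and C5 bears the phenyl group. In partner B the acetyl group stands on C3, and C1 is the terminal carbon of the triple bond. The product `CC(=O)[C:3]1=[CH:1][CH2:6][N:7]=[C:5]1c1ccccc1` has a five-membered ring. To get there, C5-C3 forms and C6-C1 forms.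

The forecaster reasoned that the acetyl group on C3 makes C1 the site that a nucleophile would attack. It reasoned that C6 is the richest site of partner A, so that the contact of C6 with C1 should be the closer one at the transition state. The phenyl group on C5 was thought to stabilise positive character growing there, and the forecaster expected it to keep that end away from the carbon with the acetyl group. The C5-C3 distance was therefore expected to be the longer of the two.

On the barrier, the forecaster argued that partner A should be a very reactive species with a small gap between its filled frontier orbital and the empty orbital of partner B. It expected a low barrier, counted from a complex in which the two partners already attract each other. Long forming distances, a small barrier and a strongly exothermic ring closure should, in the forecaster's view, go with an early transition state.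

Now the calculated geometry. The optimised saddle point shows a single imaginary frequency of 292i cm-1, and it has C6-C1 measuring 2.36 Å at the transition state. The forecast of 2.25 Å for C6-C1 is 0.11 Å shorter than the calculated value and counts as a hit. At the other end of the ring in the making, the structure has C5-C3 measuring 2.65 Å. For this second distance, the forecast of 2.75 Å for C5-C3 is 0.10 Å longer than the calculated value and counts as a hit. In the finished ring the calculation finds C5-C3 measuring 1.49 Å at the product end of the path and C6-C1 measuring 1.50 Å.

The frontier orbitals come next. Between the two partners lies a gap of 3.6 eV from the HOMO of partner A to the LUMO of partner B at B3LYP-D3(BJ)/def2-SVP, and the gap from the HOMO of partner B to the LUMO of partner A at B3LYP-D3(BJ)/def2-SVP, 5.9 eV, is larger than the gap from the HOMO of partner A to the LUMO of partner B at B3LYP-D3(BJ)/def2-SVP, 3.6 eV.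

For the energies a convention is needed: the level is B3LYP-D3(BJ)/def2-TZVP//B3LYP-D3(BJ)/def2-SVP in the gas phase and the energies are given in electronic energy with zero-point energy, unless something else is named; a barrier is counted from the complex of the two partners. Bringing the partners into the shape of the saddle point costs an electronic distortion energy of partner A of 8.6 kcal/mol at B3LYP-D3(BJ)/def2-SVP in the gas phase and an electronic distortion energy of partner B of 4.7 kcal/mol at B3LYP-D3(BJ)/def2-SVP in the gas phase. Against this stands an electronic interaction energy of -17.1 kcal/mol between the two distorted partners at the transition state at B3LYP-D3(BJ)/def2-SVP in the gas phase. The ring closure has a -77.4 kcal/mol reaction energy in electronic energy with zero-point energy between the minima at the two ends of the path at B3LYP-D3(BJ)/def2-TZVP//B3LYP-D3(BJ)/def2-SVP in the gas phase. The climb to the saddle point comes out as a barrier of 3.8 kcal/mol in electronic energy with zero-point energy above the complex of the two partners at B3LYP-D3(BJ)/def2-TZVP//B3LYP-D3(BJ)/def2-SVP in the gas phase. As to that height, the blind forecast of 6.5 kcal/mol for the barrier in electronic energy with zero-point energy above the complex of the two partners at B3LYP-D3(BJ)/def2-TZVP//B3LYP-D3(BJ)/def2-SVP in the gas phase lies 2.7 kcal/mol over the calculated value.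

What remains is how far the bonds have come at the saddle point. Here the bond orders are of Wiberg's kind, in the IAO basis and the charges are IAO charges, at B3LYP-D3(BJ)/def2-SVP. By this count, C6-C1 has made 22% of its change in bond order at the transition state, and C5-C3 has made 9% of its change in bond order. On average the two forming bonds stand at 16% of their change in bond order. On the position of the saddle point along the path, the blind forecast that the transition state would be early holds: this is an early transition state. For steps of this kind the more reliable ωB97M-V/def2-TZVP puts the reaction energy about 10 kcal/mol lower than B3LYP-D3(BJ)/def2-TZVP does, which would make it about -87 kcal/mol with zero-point energy for this step.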